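What could the forecaster see, and what could it not? It had the structures, the bonds that change, the level, the medium and the question asked; it had no number of the calculation. The drawn reaction is `n1(CC)c2c(cc(c(c2F)N2C[C@@H](CC2)CN)F)c(c([C:7]([O-:4])=O)c1)=O.C[CH2:2][Br:6]>>O=c1c([C:7]([O:4][CH2:2]C)=O)cn(CC)c2c(c(N3C[C@H](CN)CC3)c(cc21)F)F.[Br-:6]`.

The change drawn is a substitution of halide by a carboxylate.

Which atoms take part? On the left the substrate bears a carboxylate group, in which C7 carries O4 and a second oxygen, and the negative charge is drawn on O4. In the bromoethane, C2 is a methylene carbon bonded to Br6 and to a methyl group. On the right O4-C2 is a new bond, C2-Br6 is lost, and bromide appears as an ion. The rest of the substrate carries two fluorines, a ketone and a five-membered nitrogen ring, and none of these atoms stands among the bonds that form or break.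

How high should the barrier be? The forecaster reasoned that a carboxylate should be a moderately strong nucleophile and that bromide should be a good leaving group. It reasoned that the charge here should be shared between two oxygens and, mistakenly, that it should be spread further by the ring system and the neighbouring ketone; in fact resonance does not carry the charge beyond the carboxylate group. On that mistaken premise it expected this carboxylate to be less nucleophilic than a simple alkyl one. The methyl group on C2 should add some hindrance as well. The forecaster concluded that the barrier should be higher than for a simple halide exchange at a methyl carbon.

What should the transition state look like? The forecaster expected a mildly exothermic step and a fairly central transition state. It expected C2-Br6 to be clearly stretched beyond its normal length. It expected O4-C2 to be long there, well above its final length.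

How high is the barrier in the calculation? Energies and structures are those of a neural network potential named OrbMol v2. Here, gas-phase free energy (low modes after Grimme, at 298 K and 1 atm) is meant, measured from the partners' complex, where nothing else is named. For this displacement the calculation arrives at a 14.2 kcal/mol barrier. The blind forecast of 20.0 kcal/mol for the barrier lay 5.8 kcal/mol too high. One initial conformer lies behind the barrier.

How far is C2-Br6 stretched? For the bonds, GFN2-xTB supplied charges and Wiberg bond orders. The reactants have C2-Br6 measuring 1.98 Å at the start of the path, and the saddle point has C2-Br6 at 2.41 Å in the transition structure. The forecast of 2.40 Å for C2-Br6 proved 0.01 Å too short. The same structure has C2-Br6 with a bond order of 0.54.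

What happens around O4? The saddle point shows O4-C2 with a bond order of 0.29 beside C7-O4 with a bond order of 1.38. Around C2 the computed geometry has O4-C2-Br6 at 165° in the transition state.

How long is O4-C2? The product side has O4-C2 at 1.45 Å at the end of the path, and the saddle point has O4-C2 measuring 2.09 Å at the saddle point. The guess of 2.00 Å for O4-C2 ended up 0.09 Å too short. The potential was trained to match ωB97M-V with def2-TZVPD.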